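`C/[CH:8]=[CH:9]/[CH2:7][CH2:5]/[CH:4]=[CH:1]/C1OCCO1`

Two bonds carry this step: C8-C1 forms and C7-C5 breaks. The starting material is `C/[CH:8]=[CH:9]/[CH2:7][CH2:5]/[CH:4]=[CH:1]/C1OCCO1`, an open chain with two double bonds, C8-C9 and C4-C1, joined through the C7-C5 link between two methylene carbons. C8 bears a methyl group and C1 bears the dioxolane ring, a ring of five atoms. In the product `C[C@@H:8]([CH:9]=[CH2:7])[C@@H:1](C1OCCO1)[CH:4]=[CH2:5]` those two carbons are bonded to each other, and each has become a stereocentre. Around them the double bonds move over. C8-C9 drops to a single bond and C9-C7 rises to a double bond. On the other side C4-C1 drops to a single bond and C5-C4 rises to a double bond. What comes out is again a chain with two alkene ends, now both terminal.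

At the transition state the reacting atoms form a ring of six atoms, and its shape is a chair.

For anyone planning to use this step, the practical question is how high the barrier is. A second question sits behind it: when somebody quotes "the barrier" for this one saddle point, which number is meant? How does the value depend on the method applied to the same geometries, and does a solvent model change it?

An energy needs its convention stated, and here barriers are counted from the reactant at its lowest located minimum; unless something else is named they are given in electronic energy, in the gas phase, at ωB97M-V/def2-TZVP//B3LYP-D3(BJ)/def2-SVP.

In that convention the step has a barrier of 41.8 kcal/mol in electronic energy above the reactant at its lowest located minimum at ωB97M-V/def2-TZVP//B3LYP-D3(BJ)/def2-SVP in the gas phase.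

That is one answer among several for the same structures: on the geometries optimised at B3LYP-D3(BJ)/def2-SVP, the saddle point's and those of the minima on both sides, the barrier in electronic energy above the reactant at its lowest located minimum in the gas phase comes to 35.8 kcal/mol at B3LYP-D3(BJ)/def2-SVP, 36.1 kcal/mol at B3LYP-D3(BJ)/def2-TZVP, 42.5 kcal/mol at ωB97X-D/6-311+G(d,p), 42.8 kcal/mol at ωB97X-D/def2-SVP and 41.8 kcal/mol at ωB97M-V/def2-TZVP.

Each alternative can also be set against the method that produced the geometries. With the same functional and another basis set, in electronic energy in the gas phase, the change from B3LYP-D3(BJ)/def2-SVP to B3LYP-D3(BJ)/def2-TZVP//B3LYP-D3(BJ)/def2-SVP moves the barrier, counted from the reactant at its lowest located minimum, by 0.2 kcal/mol, which counts as about the same. With another functional, in electronic energy in the gas phase, the change from B3LYP-D3(BJ)/def2-SVP to ωB97X-D/def2-SVP//B3LYP-D3(BJ)/def2-SVP raises the barrier, counted from the reactant at its lowest located minimum, by 6.9 kcal/mol. For that functional and its other basis set, in electronic energy in the gas phase, the change from B3LYP-D3(BJ)/def2-SVP to ωB97X-D/6-311+G(d,p)//B3LYP-D3(BJ)/def2-SVP raises the barrier, counted from the reactant at its lowest located minimum, by 6.7 kcal/mol.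

What is left is the medium. What do continuum models of acetonitrile and toluene do to this barrier? For acetonitrile, going from the gas phase to a conductor-like polarizable continuum model of acetonitrile at B3LYP-D3(BJ)/def2-SVP, in electronic energy, moves the barrier, counted from the reactant at its lowest located minimum, by 0.1 kcal/mol, which counts as about the same. With the other description of that solvent, going from the gas phase to the SMD (solvation model based on density) continuum model of acetonitrile at B3LYP-D3(BJ)/def2-SVP, in electronic energy, moves the barrier, counted from the reactant at its lowest located minimum, by 0.7 kcal/mol, which counts as about the same. For toluene, going from the gas phase to a conductor-like polarizable continuum model of toluene at B3LYP-D3(BJ)/def2-SVP, in electronic energy, moves the barrier, counted from the reactant at its lowest located minimum, by 0.1 kcal/mol, which counts as about the same. Finally, going from the gas phase to the SMD (solvation model based on density) continuum model of toluene at B3LYP-D3(BJ)/def2-SVP, in electronic energy, moves the barrier, counted from the reactant at its lowest located minimum, by 0.9 kcal/mol, which counts as about the same.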